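The bonds to be made in `C[N-:9][N+:4]#[C:3]C(F)(F)F.COC(=O)[C:2]#[N:6]>>COC(=O)[c:2]1[n:9](C)[n:4][c:3](C(F)(F)F)[n:6]1` are C3-N6 and N9-C2, and none has to be broken. The step drawn here, read from left to right, is a 1,3-dipolar cycloaddition of a nitrile imine to a cyano group. In the nitrile imine, N9 carries the methyl group and the formal negative charge, N4 carries the formal positive charge, and C3, joined to N4 by a triple bond, carries the trifluoromethyl group. The other molecule is methyl cyanoformate: its cyano group is the triple bond N6-C2, and C2 also carries the ester group. The new bond C3-N6 joins the carbon end of the nitrile imine to the nitrogen of the cyano group, and the new bond N9-C2 joins the nitrogen end to the cyano carbon. N9, N4 and C3 from the one molecule and C2 and N6 from the other close a triazole ring of five atoms in the product. C3-N4 and N6-C2, each a triple bond in the reactants, are drawn there as ring bonds, and the formal charges on N9 and N4 are gone. The zero of every barrier is the separated molecules; the structures are the gas-phase ones throughout, and a solvent model is laid on them in single-point calculations; the level is B3LYP-D3(BJ)/def2-SVP throughout, and the kind of energy is electronic. This step has a barrier of 2.2 kcal/mol in the gas phase and one of 3.7 kcal/mol in a conductor-like polarizable continuum model of toluene, and the shift is +1.5 kcal/mol. Taking the 48 counted steps of the class together, the median of the shifts is +2.1 kcal/mol, and +1.2 kcal/mol to +2.6 kcal/mol is the span of eight in ten; this step is one of the counted; it lies within that span. For a further step that belongs to this class, add 2.1 kcal/mol to its barrier in the gas phase to estimate the one in the conductor-like model of toluene; the margin on that is 0.9 kcal/mol, the farthest that the span runs from its median; what the margin covers is the shift's spread among the counted steps, not a model's error. Taking this step as the case, 2.2 kcal/mol plus 2.1 kcal/mol is 4.3 kcal/mol, and the calculation in the conductor-like model of toluene has 3.7 kcal/mol, a distance of 0.6 kcal/mol, inside the margin; had nothing been added, 1.5 kcal/mol would lie between the two.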